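`C[C:3](=O)[O:9]/[CH:1]=[CH:7]\[C:2](c1ccc([N+](=O)[O-])cc1)=[O:8]`

Keep your eye on O8-C3 and O9-C3, the bonds to be made and broken in `C[C:3](=O)[O:9]/[CH:1]=[CH:7]\[C:2](c1ccc([N+](=O)[O-])cc1)=[O:8]>>C[C:3](=O)[O:8]/[C:2](c1ccc([N+](=O)[O-])cc1)=[CH:7]\[CH:1]=[O:9]`. The step drawn here, read from left to right, is a 1,5-shift of an acyl group between the two oxygens of an enol ester of a 1,3-dicarbonyl compound.

What is the reactant? Read it as a chain. A methyl group stands on C3, and C3 carries a carbonyl oxygen and a single bond to O9. O9 is bonded to C1, C1 is joined to C7 by a double bond, C7 is joined to C2 by a single bond, and C2 carries O8 as a ketone oxygen. Between the two oxygens, then, you count three carbons: C1, C7 and C2. What else do these carbons bear? C1 and C7 bear one hydrogen each. C2 bears a benzene ring with a nitro group in the para position, and no atom of that aryl group is labelled. The aryl group stays on C2 on both sides of the arrow, and the methyl group and the carbonyl oxygen stay on C3.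

What has to change? O8-C3 forms and O9-C3 breaks. Four further bonds change in the same step: C2-C7 rises to a double bond, C1-O9 rises to a double bond, O8-C2 drops to a single bond, and C7-C1 drops to a single bond.

And what is new in the product, `C[C:3](=O)[O:8]/[C:2](=[CH:7]\[CH:1]=[O:9])c1ccc([N+](=O)[O-])cc1`? O8 now carries the acyl group, C2 bears O8 and the aryl group on its new double bond to C7, and C1 is an aldehyde carbon.

Both barriers are electronic energies in the gas phase, counted from the reactant at its lowest located minimum, on geometries from B3LYP-D3(BJ)/def2-SVP. 15.6 kcal/mol at B3LYP/def2-SVP, 13.5 kcal/mol at B3LYP-D3(BJ)/def2-SVP: this step's barrier moves by -2.1 kcal/mol between the two. Eight of ten of the 160 steps of its class computed alike show a move between -1.7 kcal/mol and +0.3 kcal/mol, with a median of -0.1 kcal/mol: this step lies under the lower end of that span. The class's median move, -0.1 kcal/mol, is small: what counts on a next step of this class computed alike is the allowance: the barrier at B3LYP/def2-SVP with the median added came within 1.6 kcal/mol of the barrier at B3LYP-D3(BJ)/def2-SVP in eight of ten or more of these steps. Tried on this step: 15.5 kcal/mol expected, 13.5 kcal/mol found at B3LYP-D3(BJ)/def2-SVP: off by 2.0 kcal/mol, outside the allowance.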